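`Fc1ccccc1[C:3]#[N+:1][S-:9].C[Se][CH:5]=[CH2:7]>>C[Se][C@@H:5]1[S:9][N:1]=[C:3](c2ccccc2F)[CH2:7]1`

`CCC[C:3]#[N+:1][S-:9].C[Se][CH:5]=[CH2:7]>>CCC[C:3]1=[N:1][S:9][C@H:5]([Se]C)[CH2:7]1`

Read from left to right, both reactions drawn here are of one class: each is a 1,3-dipolar cycloaddition of a nitrile sulfide to an alkene.

The single change between the two structures is the group on C3: the 2-fluorophenyl member carries a 2-fluorophenyl ring there, and the propyl member a propyl chain. In each nitrile sulfide, C3 is triple-bonded to N1, N1 bears a formal positive charge and the terminal S9 a formal negative charge. The alkene is identical in both members: C5 carries a methylselenyl group and one hydrogen, and C7 is a methylene end. Two bonds form in each reaction, C3-C7 and S9-C5, and none is drawn as breaking. C3-N1 drops to a double bond, and C7-C5 drops to a single bond. The varied group sits directly on C3, an atom that gains a bond; in the 2-fluorophenyl member the fluorine stands on the ring carbon next to the one joined to C3. Each product is a five-membered ring that holds one sulfur, one nitrogen and three carbons. In that ring, S9 is bonded to N1 and C5, C7 links C5 to C3, and C5 is a stereocentre that keeps the methylselenyl group.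

All barriers here are electronic energies in the gas phase; the geometries come from B3LYP-D3(BJ)/def2-SVP for both levels; gaps of 1.0 kcal/mol or less are left uncalled; either member's barrier starts from the separated molecules.

At B3LYP-D3(BJ)/def2-SVP the calculation gives 3.9 kcal/mol for the 2-fluorophenyl member and 2.4 kcal/mol for the propyl member: the two lie 1.5 kcal/mol apart, and the propyl member has the lower barrier.

The barriers at ωB97M-V/def2-TZVP are 9.3 kcal/mol for the 2-fluorophenyl member and 8.9 kcal/mol for the propyl member; with 0.4 kcal/mol between the two, the barriers are too close to call.

Between B3LYP-D3(BJ)/def2-SVP and ωB97M-V/def2-TZVP the two barriers move by +5.4 kcal/mol (the 2-fluorophenyl member) and +6.5 kcal/mol (the propyl member); the gap, the propyl member's barrier less the 2-fluorophenyl member's, goes from -1.5 kcal/mol to -0.4 kcal/mol: a move of 1.1 kcal/mol.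

For the 523 pairs counted in this class, which 366 reactions make up, a gap moves by 0.4 kcal/mol in the median where a barrier moves by 5.1 kcal/mol (sizes alone), and by 0.8 kcal/mol or less in eight pairs of ten; the order that is called at B3LYP-D3(BJ)/def2-SVP, in 284 pairs, stands at ωB97M-V/def2-TZVP in 243, is turned round in none and is too close to call in 41; this pair is one of those counted.

Turning to a further pair of the class, the gap at ωB97M-V/def2-TZVP is estimated as the gap at B3LYP-D3(BJ)/def2-SVP, plus or minus 0.8 kcal/mol in eight cases of ten; the barriers themselves move at least twice as far: 5.1 kcal/mol in the median against 0.4 kcal/mol; how true either level is lies outside these numbers.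

The gap of this pair moves by 1.1 kcal/mol, which lies beyond the 0.8 kcal/mol that covers eight cases of ten; the order of the two is called at B3LYP-D3(BJ)/def2-SVP and too close to call at ωB97M-V/def2-TZVP.

How often such an estimate holds was counted on some computed cases of the class; for further cases it may hold less often.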